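What are the molecules on each side of this step, and which bonds between which labelled atoms are new on the product side? The reaction as drawn is `CC(=O)[C:1](C)=[N+:7]=[N-:2].c1coc([C:5]#[N:8])n1>>CC(=O)[C@:1]1(C)[N:7]=[N:2][N:8]=[C:5]1c1ncco1`. The step drawn here, read from left to right, is a 1,3-dipolar cycloaddition of a diazo compound to a nitrile.

In the diazo compound `CC(=O)[C:1](C)=[N+:7]=[N-:2]`, C1 carries a methyl group and an acetyl group and is double-bonded to N7. N7 bears the formal positive charge, and N2, the end atom of the diazo unit, bears the formal negative charge. In the nitrile `[N:8]#[C:5]c1ncco1`, C5 is the cyano carbon, triple-bonded to N8. C5 is attached to the oxazole ring, a ring of five atoms, at the ring carbon that stands between its oxygen and its nitrogen. The product `CC(=O)[C@:1]1(C)[N:7]=[N:2][N:8]=[C:5]1c1ncco1` is a single neutral molecule with no formal charges. Two bonds are new on this side, C1-C5 and N2-N8, and they close a second ring of five atoms from C1, N7, N2, N8 and C5. No pair of bonded atoms comes apart. C1-N7 drops to a single bond, and C5-N8 drops to a double bond. C1 now has four single bonds and is drawn with one defined configuration.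

Each reaction energy is taken between the separate, relaxed molecules of the two sides; one set of geometries, optimised at B3LYP-D3(BJ)/def2-SVP, serves both levels; the comparison is of electronic energies in the gas phase. The reaction energy of this step is -10.1 kcal/mol at B3LYP-D3(BJ)/def2-SVP, -14.3 kcal/mol at ωB97M-V/def2-TZVP: the reaction energy shifts by -4.2 kcal/mol. In this class, with 63 steps counted, the median shift is -2.8 kcal/mol, with eight of ten between -4.2 kcal/mol and -0.4 kcal/mol; among those counted, this step lies at the lower end of that span. With a further step of this class in hand, its reaction energy at B3LYP-D3(BJ)/def2-SVP less 2.8 kcal/mol stands for the one at ωB97M-V/def2-TZVP, give or take 2.4 kcal/mol, that span's farthest reach from its median; it is the shift's spread that the margin measures: how near either level comes to the true value is another matter. On this step: -10.1 kcal/mol less 2.8 kcal/mol gives -12.9 kcal/mol; the calculation at ωB97M-V/def2-TZVP has -14.3 kcal/mol, 1.4 kcal/mol away, inside the margin.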